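`CC(=O)O[C:1](=[CH2:2])[CH2:3][S:6][C:5]#[N:7]`

The acetoxy group sits on C1, the central carbon of an allyl unit whose ends are the methylene C2, doubly bonded to C1, and the methylene C3, singly bonded to C1. C3 carries sulfur S6, and S6 carries the cyano group made of C5 and N7. The reaction as drawn is `CC(=O)O[C:1](=[CH2:2])[CH2:3][S:6][C:5]#[N:7]>>CC(=O)O[C:1]([CH2:2][N:7]=[C:5]=[S:6])=[CH2:3]`. As drawn, from left to right, this step is a [3,3]-sigmatropic rearrangement of an allylic cyanate or thiocyanate to an isocyanate or isothiocyanate. N7-C2 forms and S6-C3 breaks. C1-C2 drops to a single bond and C3-C1 rises to a double bond, while C5-S6 rises to a double bond and the triple bond N7-C5 becomes a double bond. The reacting atoms form a ring of six atoms at the transition state.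

The forecaster reasoned that the barrier would reflect the cost of stretching a weak sulfur-carbon bond and bending the linear thiocyanate toward the terminal alkene carbon. The forecaster expected the incipient nitrogen-carbon bond to pay back part of that cost. The forecaster thought the acetoxy group on C1 would have a small effect on the barrier. For the overall energy, the forecaster judged that the isothiocyanate should lie below the thiocyanate. It reasoned that the two cumulated double bonds and a strong nitrogen-carbon single bond would outweigh the carbon-nitrogen triple bond and the weak sulfur-carbon single bond. The alkene was expected to cancel between the two sides.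

Here the level is ωB97M-V/def2-TZVP//B3LYP-D3(BJ)/def2-SVP in the gas phase, energies are told in electronic energy and a barrier is measured from the reactant at its lowest located minimum, save where something else is named. For the bare electronic energy, the calculation gives a barrier of 29.9 kcal/mol above the reactant at its lowest located minimum, in electronic energy at ωB97M-V/def2-TZVP//B3LYP-D3(BJ)/def2-SVP in the gas phase. The blind forecast of 25.0 kcal/mol for the barrier in electronic energy above the reactant at its lowest located minimum at ωB97M-V/def2-TZVP//B3LYP-D3(BJ)/def2-SVP in the gas phase lies 4.9 kcal/mol under the calculated value.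

One saddle point carries several numbers, depending on the kind of energy quoted. With zero-point energy included, the step has a barrier of 29.0 kcal/mol above the reactant at its lowest located minimum, in electronic energy with zero-point energy at ωB97M-V/def2-TZVP//B3LYP-D3(BJ)/def2-SVP in the gas phase. The enthalpy of activation is the enthalpy of the saddle point minus that of the reactant, which adds zero-point energy, thermal energy and a pressure-volume term to the electronic difference. For this quantity the step shows a barrier of 28.8 kcal/mol above the reactant at its lowest located minimum, in enthalpy at ωB97M-V/def2-TZVP//B3LYP-D3(BJ)/def2-SVP in the gas phase. Free energy comes next, with a barrier of 28.6 kcal/mol above the reactant at its lowest located minimum, in free energy (harmonic, 1 atm) at ωB97M-V/def2-TZVP//B3LYP-D3(BJ)/def2-SVP in the gas phase. The treatment of the low modes leads to a barrier of 29.1 kcal/mol above the reactant at its lowest located minimum, in free energy (low modes after Grimme, 1 atm) at ωB97M-V/def2-TZVP//B3LYP-D3(BJ)/def2-SVP in the gas phase. With the other standard state, the harmonic treatment gives a barrier of 28.6 kcal/mol above the reactant at its lowest located minimum, in free energy (harmonic, 1 M) at ωB97M-V/def2-TZVP//B3LYP-D3(BJ)/def2-SVP in the gas phase. The low-mode treatment in that standard state gives a barrier of 29.1 kcal/mol above the reactant at its lowest located minimum, in free energy (low modes after Grimme, 1 M) at ωB97M-V/def2-TZVP//B3LYP-D3(BJ)/def2-SVP in the gas phase.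

The level of theory is the other thing that can be varied on fixed structures. Keeping the structures of the saddle point and of the minima on both sides as B3LYP-D3(BJ)/def2-SVP gave them, the barrier in electronic energy above the reactant at its lowest located minimum in the gas phase is 22.4 kcal/mol at B3LYP-D3(BJ)/def2-SVP, 21.2 kcal/mol at B3LYP-D3(BJ)/6-31G(d), 28.9 kcal/mol at M06-2X/def2-TZVP, 29.3 kcal/mol at ωB97X-D/def2-SVP and 29.9 kcal/mol at ωB97M-V/def2-TZVP. Each level can then be set beside the one that supplied the geometries. Set against B3LYP-D3(BJ)/def2-SVP, B3LYP-D3(BJ)/6-31G(d)//B3LYP-D3(BJ)/def2-SVP lowers the barrier, counted from the reactant at its lowest located minimum, by 1.2 kcal/mol; both barriers are in electronic energy in the gas phase. Next, set against B3LYP-D3(BJ)/def2-SVP, M06-2X/def2-TZVP//B3LYP-D3(BJ)/def2-SVP raises the barrier, counted from the reactant at its lowest located minimum, by 6.5 kcal/mol; both barriers are in electronic energy in the gas phase. In the same comparison, set against B3LYP-D3(BJ)/def2-SVP, ωB97X-D/def2-SVP//B3LYP-D3(BJ)/def2-SVP raises the barrier, counted from the reactant at its lowest located minimum, by 6.9 kcal/mol; both barriers are in electronic energy in the gas phase.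

The step ends with a reaction energy of -6.3 kcal/mol between the minima at the two ends of the path, in electronic energy at ωB97M-V/def2-TZVP//B3LYP-D3(BJ)/def2-SVP in the gas phase. The path also carries a reaction energy of -14.2 kcal/mol between the minima at the two ends of the path, in electronic energy at B3LYP-D3(BJ)/def2-SVP in the gas phase. The calculation also reports a reaction energy of -4.0 kcal/mol between the reactant and the product, each at its lowest located minimum, in electronic energy at ωB97M-V/def2-TZVP//B3LYP-D3(BJ)/def2-SVP in the gas phase. On the energy of the whole step, the blind forecast of -6.0 kcal/mol for the reaction energy in electronic energy between the reactant and the product, each at its lowest located minimum at ωB97M-V/def2-TZVP//B3LYP-D3(BJ)/def2-SVP in the gas phase lies 2.0 kcal/mol under the calculated value and counts as a hit.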